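The 4-chlorophenyl member: `C/[CH:8]=[CH:4]/C.Clc1ccc([C:6](=[O:2])[O:5][OH:3])cc1>>C[C@@H:8]1[C@@H:4](C)[O:3]1.Clc1ccc([C:6]([OH:2])=[O:5])cc1`

The isopropyl member: `C/[CH:8]=[CH:4]/C.CC(C)[C:6](=[O:2])[O:5][OH:3]>>C[C@@H:8]1[C@@H:4](C)[O:3]1.CC(C)[C:6]([OH:2])=[O:5]`

The pair shown is made of two reactions of a single class: each time, from left to right as drawn, an epoxidation of an alkene by a peracid (the Prilezhaev reaction).

Same in both members: the alkene on the left, a double bond C8-C4 with one methyl group on each of the two carbons. Same again on the right: the epoxide, a three-membered ring of two carbons and one oxygen. The alkene's partner on the left is a peracid: C6 bears a double-bonded O2 and a single-bonded O5, O5 is bonded to O3, and O3 carries H3. The epoxide's partner on the right is a carboxylic acid with the former H3 on O2.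

Three bonds form in both members: C8-O3, C4-O3 and H3-O2. Two break: O3-H3 and O3-O5. In the epoxide, O3 is the ring oxygen, bridging C8 and C4. C8-C4 drops to a single bond. C6-O2 drops to a single bond, and O5-C6 rises to a double bond.

The one group that changes is the one on C6: a 4-chlorophenyl ring in the 4-chlorophenyl member, an isopropyl group in the isopropyl member. On the left-hand side it stands on C6, the carbon bearing O2 and O5, so on an atom whose bonds change; O3 is two bonds from C6. On the right-hand side it stands on C6 of the acid, and C8, C4 and O3 lie in the other molecule, the epoxide.

The same structures, those optimised at B3LYP-D3(BJ)/def2-SVP, are used at both levels; both reaction energies are defined alike: the difference between the separate, relaxed molecules of the two sides, with the left-hand side subtracted; reaction energies are ranked with their signs, the more negative being the lower, and not ranked at 1.0 kcal/mol or less apart; neither the kind of energy nor the medium changes: each number is an electronic reaction energy in the gas phase.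

The reaction energies at B3LYP-D3(BJ)/def2-SVP are -51.1 kcal/mol (the 4-chlorophenyl member) and -50.0 kcal/mol (the isopropyl member); the difference comes to 1.1 kcal/mol, and the lower value belongs to the 4-chlorophenyl member.

At ωB97M-V/def2-TZVP the 4-chlorophenyl member shows a reaction energy of -53.2 kcal/mol, the isopropyl member one of -51.8 kcal/mol: the 4-chlorophenyl member is lower in reaction energy by 1.4 kcal/mol.

On paper, the isopropyl member's reaction forwards and the 4-chlorophenyl member's backwards add up to an exchange, whose energy is the isopropyl member's reaction energy less the 4-chlorophenyl member's.

As the level changes, the 4-chlorophenyl member's reaction energy shifts by -2.1 kcal/mol, the isopropyl member's by -1.8 kcal/mol; the difference reads +1.1 kcal/mol at B3LYP-D3(BJ)/def2-SVP and +1.4 kcal/mol at ωB97M-V/def2-TZVP and so changes by 0.3 kcal/mol.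

The count for this class covers 756 pairs built from 492 reactions: the median shift of a reaction energy is 1.8 kcal/mol in size, the median change of a difference 0.2 kcal/mol; eight in ten differences change by 0.5 kcal/mol or less; a lower member is named at B3LYP-D3(BJ)/def2-SVP in 418 pairs; at ωB97M-V/def2-TZVP that member stays lower in 390, gives way in none, and the call is too close in 28; the pairs counted for the class include this pair.

Looking ahead to the next pair of this class, take the difference at ωB97M-V/def2-TZVP to be its value at B3LYP-D3(BJ)/def2-SVP: within 0.5 kcal/mol of that value eight times out of ten; the lower member stays the lower in 390 of 418 pairs that can be ranked; a difference changes by 0.2 kcal/mol in the median, a reaction energy on its own shifts by 1.8 kcal/mol: at least twice as much; whether either level is right in itself, these counts do not say.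

Carried over unchanged, this pair's difference would be off by 0.3 kcal/mol, within the 0.5 kcal/mol allowed; at B3LYP-D3(BJ)/def2-SVP as at ωB97M-V/def2-TZVP, the lower reaction energy belongs to the 4-chlorophenyl member.

How often such an estimate holds was counted on some computed cases of the class; for further cases it may hold less often.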